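`CCOC(=O)[C:7]1=[N:2][C@@H:6](C)[CH2:5]1>>CCOC(=O)[C:7](/[N:2]=[CH:6]/C)=[CH2:5]`

`C[C@@H:6]1[CH2:5][C:7](CC#N)=[N:2]1>>C/[CH:6]=[N:2]/[C:7](CC#N)=[CH2:5]`

As drawn, from left to right, either reaction is a four-electron ring opening of a 1-azetine.

Only the group on C7 changes between these two structures: the ethoxycarbonyl member carries an ester there, joined through its carbonyl carbon, and the cyanomethyl member carries a methylene bearing a cyano group. The rest of the two starting molecules is identical, though they are drawn with opposite configurations at C6; the hand is arbitrary, as each member opens just as its own mirror image does. Each is a four-membered ring of three carbons and one nitrogen: C7 is double-bonded to N2, N2 is joined to C6, C6 to C5, and C5 back to C7. C6 is a stereocentre with a methyl group and a hydrogen, and C5 is a ring methylene. In both reactions C5-C6 breaks and the ring opens. C7-N2 drops to a single bond. C5-C7 rises to a double bond. N2-C6 rises to a double bond. The changed group sits directly on C7, the atom shared by C7-N2 and C5-C7. C7 is next to C5, one end of the breaking bond, and C6 lies across the ring from it. Each product is an open chain: C5 ends as a terminal methylene on C7, and N2 links C7 to C6, which carries the methyl group and one hydrogen and is no longer a stereocentre.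

Either member's barrier starts from the reactant at its lowest located minimum; no lower barrier is named where the two lie within 1.0 kcal/mol; all barriers here are electronic energies from one level, B3LYP-D3(BJ)/def2-SVP; no structure is optimised anew in the solvent model: the geometries are the gas-phase ones.

The ethoxycarbonyl member's barrier stands at 30.8 kcal/mol and the cyanomethyl member's at 32.1 kcal/mol in the gas phase: the two lie 1.3 kcal/mol apart, and the ethoxycarbonyl member has the lower barrier.

In a conductor-like polarizable continuum model of acetonitrile one finds a barrier of 30.4 kcal/mol for the ethoxycarbonyl member and of 32.2 kcal/mol for the cyanomethyl member; the gap is 1.8 kcal/mol, and the lower barrier is the ethoxycarbonyl member's.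

With the change of medium the ethoxycarbonyl member's barrier moves by -0.4 kcal/mol and the cyanomethyl member's by +0.1 kcal/mol; the gap between the two, counted as the cyanomethyl member's barrier less the ethoxycarbonyl member's, changes from +1.3 kcal/mol to +1.8 kcal/mol, by 0.5 kcal/mol.

Across 399 counted pairs of 336 reactions in this class, the sizes of the moves have these medians: 0.4 kcal/mol for a barrier, 0.4 kcal/mol for a gap; for eight of ten gaps the move is 0.9 kcal/mol or less; 266 of the pairs have a gap that is called in the gas phase: in the conductor-like model of acetonitrile the order is kept in 248 of these, turned round in none and too close to call in 18; the count takes in this pair too.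

For a further pair of this class, the estimate of the gap in the conductor-like model of acetonitrile is the gap in the gas phase, to within 0.9 kcal/mol in eight cases of ten; a barrier by itself moves by 0.4 kcal/mol in the median, no further than a gap (0.4 kcal/mol); none of these numbers says how accurate the continuum model is.

With 0.5 kcal/mol, the move of this pair's gap lies within the allowance of 0.9 kcal/mol; and the order stands: the lower barrier is the ethoxycarbonyl member's in the gas phase and in the conductor-like model of acetonitrile.

How often such an estimate holds was counted on some computed cases of the class; for further cases it may hold less often.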